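`O=[S:6]1(=O)[CH2:2][C:9](c2cccc(Cl)c2)=[C:1](C(F)(F)F)[CH2:4]1>>O=[S:6]=O.FC(F)(F)[C:1]([C:9](c1cccc(Cl)c1)=[CH2:2])=[CH2:4]`

`O=[S:6]1(=O)[CH2:2][C:9](OC(F)(F)F)=[C:1](C(F)(F)F)[CH2:4]1>>O=[S:6]=O.FC(F)(F)O[C:9](=[CH2:2])[C:1](C(F)(F)F)=[CH2:4]`

One class holds both reactions shown: taken from left to right as drawn, either one is a cheletropic loss of sulfur dioxide from a 3-sulfolene to a diene.

In both reactions the left-hand side is one molecule, a five-membered ring of S6, C2, C9, C1 and C4, and S6 carries two oxygens. C2 and C4 are methylene carbons, C9 and C1 share the ring's double bond, and C1 bears a trifluoromethyl group. The right-hand side is two molecules: sulfur dioxide, made up of S6 and its two oxygens, and an open chain of four carbons in the sequence C2, C9, C1, C4. Two bonds break, C2-S6 and C4-S6, and the ring is gone. C2-C9 rises to a double bond, C1-C4 rises to a double bond, and C9-C1 drops to a single bond; the two methylene carbons are now the ends of the diene. No bond joins two atoms that were unbonded on the left-hand side. The one changed group stands on C9, on both sides. In the 3-chlorophenyl member it is a phenyl ring joined to C9 through a ring carbon, with its chlorine meta to that carbon; in the trifluoromethoxy member it is a trifluoromethoxy group joined to C9 through oxygen. C9 is itself an atom whose bonds change: it lies in both C2-C9 and C9-C1, and it stands next to C2, whose bond to S6 breaks.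

Right-hand side less left-hand side, taken between the separate, relaxed molecules of the two sides: that is either member's reaction energy; what is compared throughout is the electronic reaction energy at B3LYP-D3(BJ)/def2-SVP; the structures of reactants and products were optimised once, in the gas phase, and both media use them; reaction energies are ranked with their signs, the more negative being the lower, and not ranked at 1.0 kcal/mol or less apart.

The 3-chlorophenyl member has a reaction energy of 7.7 kcal/mol in the gas phase, the trifluoromethoxy member one of 3.1 kcal/mol: a difference of 4.6 kcal/mol, and the trifluoromethoxy member lies lower.

In a conductor-like polarizable continuum model of acetonitrile the reaction energy of the 3-chlorophenyl member is 11.5 kcal/mol and that of the trifluoromethoxy member 6.8 kcal/mol, so that the trifluoromethoxy member lies 4.7 kcal/mol lower.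

On paper, the trifluoromethoxy member's reaction forwards and the 3-chlorophenyl member's backwards add up to an exchange, whose energy is the trifluoromethoxy member's reaction energy less the 3-chlorophenyl member's.

The shifts from the gas phase to the conductor-like model of acetonitrile are +3.8 kcal/mol (the 3-chlorophenyl member) and +3.7 kcal/mol (the trifluoromethoxy member); the difference was -4.6 kcal/mol and becomes -4.7 kcal/mol: a change of 0.1 kcal/mol.

For this class the count runs over 365 pairs, which draw on 285 reactions: 0.5 kcal/mol is the median size of a difference's change, 3.2 kcal/mol that of a reaction energy's shift; in eight pairs out of ten the change is 0.9 kcal/mol or less; of 269 pairs with a lower member in the gas phase, that member is still the lower in the conductor-like model of acetonitrile in 258, the other one in none, and the call is too close in 11; this pair is part of that count.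

Looking ahead to the next pair of this class, the difference in the conductor-like model of acetonitrile can be put equal to the one in the gas phase, a rule that is off by 0.9 kcal/mol or less eight times out of ten; in 258 of the 269 ranked pairs the lower member stays the same; single reaction energies are shifted at least twice as much, 3.2 kcal/mol against 0.5 kcal/mol in the median; what is measured is the change of medium, not the error of the continuum model.

This pair's own difference changes by 0.1 kcal/mol between the two settings, within the rule's 0.9 kcal/mol; the trifluoromethoxy member stays the lower member, in the gas phase and in the conductor-like model of acetonitrile.

How often such an estimate holds was counted on some computed cases of the class; for further cases it may hold less often.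

On the same geometries the more reliable ωB97M-V/def2-TZVP gives gas-phase reaction energies of +16.2 kcal/mol for the 3-chlorophenyl member and +12.8 kcal/mol for the trifluoromethoxy member.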